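The bonds to be made and broken are read from the two sides of the reaction `CCOC(=O)[C:5]1=[CH:7][CH2:2][S:4](=O)(=O)[C@H:3]1C>>CCOC(=O)/[C:5]([CH:7]=[CH2:2])=[CH:3]/C.O=[S:4]=O`. The step drawn here, read from left to right, is a cheletropic loss of sulfur dioxide from a 3-sulfolene to a diene. The reactant `CCOC(=O)[C:5]1=[CH:7][CH2:2][S:4](=O)(=O)[C@H:3]1C` is a five-membered ring of four carbon atoms and one sulfur atom, with the ring atoms in the order C5, C7, C2, S4, C3. S4 carries two oxygen atoms outside the ring and is bonded within it to C2 and C3. The ring double bond joins C5 and C7. C5 bears the ethyl ester group, and C7 bears one hydrogen atom. C2 is a methylene carbon with no substituent. C3 is the one stereocentre of the ring and bears a methyl group and a hydrogen atom. The two carbon atoms attached to sulfur thus differ: C2 carries two hydrogen atoms, whereas C3 carries the methyl group and stands next to the ester-bearing C5. C2-S4 breaks, and C3-S4 breaks in the same step. No new bond between two atoms previously unconnected appears in the drawn reaction. The other changes lie among the ring carbon atoms: C2-C7 rises to a double bond, C5-C3 rises to a double bond, and C7-C5 drops to a single bond. S4 departs with its two oxygen atoms as `O=S=O`. The open-chain diene `[CH2:2]=[CH:7]/[C:5](=[CH:3]\C)C(=O)OCC` remains. In it C2 is a terminal methylene end, C5 bears the ester group on a double bond, and C3 is no longer a stereocentre. No hydrogen atom changes its carbon, and the ester and methyl groups keep their bonds. The geometries come from B3LYP-D3(BJ)/def2-SVP; the barriers, electronic energies in the gas phase, count from the reactant at its lowest located minimum. Between M06-2X/def2-TZVP and ωB97M-V/def2-TZVP this step's barrier moves by +2.4 kcal/mol: from 34.8 kcal/mol to 37.2 kcal/mol. For that change the class's median is +2.1 kcal/mol over 477 steps computed alike; eight of ten lie between +1.7 kcal/mol and +2.7 kcal/mol; this step lies inside that span. A next step of this class computed alike: its barrier at M06-2X/def2-TZVP plus the class's median, give or take 0.6 kcal/mol, is what to expect at ωB97M-V/def2-TZVP: it held in eight of ten or more of these steps. Tried on this step: 36.9 kcal/mol expected, 37.2 kcal/mol found at ωB97M-V/def2-TZVP: off by 0.3 kcal/mol, inside the allowance.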